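I start with the ring of six atoms in which the bonds change, and I write the step down as drawn: `FC(F)(F)/[CH:5]=[CH:2]/[CH:3]=[CH2:1].O=[N+]([O-])[C:4]1=[CH:6]CCC1>>O=[N+]([O-])[C@:4]12CCC[C@H:6]1[C@H:5](C(F)(F)F)[CH:2]=[CH:3][CH2:1]2`. I walk round that ring. C1, C3, C2 and C5 come from `[CH2:1]=[CH:3]/[CH:2]=[CH:5]/C(F)(F)F`. C4 and C6 come from `O=[N+]([O-])[C:4]1=[CH:6]CCC1`. C5 bears the trifluoromethyl group. C4 bears the nitro group. C1 is a methylene end. Two bonds form: C1-C4 and C5-C6. C4-C6 drops to a single bond. C1-C3 drops to a single bond. C2-C5 drops to a single bond. C3-C2 rises to a double bond. C4 and C6 end up shared by both rings of `O=[N+]([O-])[C@@]12CC=C[C@@H](C(F)(F)F)[C@@H]1CCC2`.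

As drawn, from left to right, this step is a Diels-Alder reaction. The group on the reacting carbon of the ring sits under the diene's two inner atoms, and the ring that holds the reacting double bond points away from them.

Now the open questions. How high is the barrier of this one saddle point? From which starting point do I count it? How far does the number move when the geometries stay and the energy method changes? Where does the step lead? I take them in that order.

I need a convention before any energy. The level is ωB97M-V/def2-TZVP//B3LYP-D3(BJ)/def2-SVP in the gas phase, the energies are given in electronic energy and a barrier is counted from the separated molecules, unless something else is named.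

I begin with the two molecules apart from each other. Here the climb comes out as a barrier of 16.7 kcal/mol in electronic energy above the separated molecules at ωB97M-V/def2-TZVP//B3LYP-D3(BJ)/def2-SVP in the gas phase.

A second count is open to me, and it gives a barrier of 20.6 kcal/mol in electronic energy above the complex of the two partners at ωB97M-V/def2-TZVP//B3LYP-D3(BJ)/def2-SVP in the gas phase.

Now I look at the gap between the two zeros on the geometries' own method. Counted from the complex of the two partners the barrier in electronic energy at B3LYP-D3(BJ)/def2-SVP in the gas phase is 7.1 kcal/mol higher than counted from the separated molecules. The depth of the complex is no sharp number here: in a double-zeta basis close partners borrow each other's basis functions, and that lowers both the complex and the transition state by a few kcal/mol against the separated molecules.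

Next I hold the geometries fixed and change the energy method alone. On the geometries optimised at B3LYP-D3(BJ)/def2-SVP, the saddle point's and those of the minima on both sides, the barrier in electronic energy above the separated molecules in the gas phase comes to 8.8 kcal/mol at B3LYP-D3(BJ)/def2-SVP, 9.1 kcal/mol at B3LYP-D3(BJ)/6-31G(d), 11.0 kcal/mol at M06-2X/6-31G(d), 12.8 kcal/mol at ωB97X-D/def2-SVP and 16.7 kcal/mol at ωB97M-V/def2-TZVP. That makes five values for one saddle point. I take each against the method of the geometries, one pair at a time. From B3LYP-D3(BJ)/def2-SVP to B3LYP-D3(BJ)/6-31G(d)//B3LYP-D3(BJ)/def2-SVP the barrier, counted from the separated molecules, moves by 0.3 kcal/mol: the two values count as about the same; both barriers are in electronic energy in the gas phase. On to the next pair. From B3LYP-D3(BJ)/def2-SVP to M06-2X/6-31G(d)//B3LYP-D3(BJ)/def2-SVP the barrier, counted from the separated molecules, rises by 2.2 kcal/mol; both barriers are in electronic energy in the gas phase. One pair remains. From B3LYP-D3(BJ)/def2-SVP to ωB97X-D/def2-SVP//B3LYP-D3(BJ)/def2-SVP the barrier, counted from the separated molecules, rises by 4.0 kcal/mol; both barriers are in electronic energy in the gas phase.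

Last question: where does the step lead? The step has a reaction energy of -38.8 kcal/mol in electronic energy between the minima at the two ends of the path at B3LYP-D3(BJ)/def2-SVP in the gas phase. It also has a reaction energy of -43.1 kcal/mol in electronic energy between the minima at the two ends of the path at ωB97M-V/def2-TZVP//B3LYP-D3(BJ)/def2-SVP in the gas phase.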